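Look at the reactant `CC(N)(O)C=O` and picture what somebody sees who has only the drawing. The forecaster thought at once of a ring of four atoms, and it reasoned that a hydrogen handed over inside such a small ring would be expensive.

Let me lay out the step for you from the structures. In the labelled reaction `N[C:3](O)([CH:2]=O)[CH3:1]>>N[C:3](O)=[CH2:1].O=[CH2:2]`, C3 carries an amino group, a hydroxy group, the methyl carbon C1 and the aldehyde carbon C2. Between reactant and products C1-H1 breaks, C2-H1 forms and C3-C2 breaks. C3-C1 rises to a double bond. One molecule goes in, and two stand on the product side, `[CH2:1]=[C:3](N)O` and `[CH2:2]=O`. The reacting atoms C1, H1, C2 and C3 make up the ring of four at the saddle point.

How did the reasoning go on? The forecaster argued that H1 would carry hydride-like character toward C2, so that C3 should be left short of electrons. It reasoned that the lone pairs of the amino and hydroxy groups would feed C3 and would also support the new double bond. It thought that C2 would accept the hydrogen willingly. The forecaster judged that these helpers would take something off the cost of the four-membered ring, but that the step would still not be easy. For the look of the saddle point, the forecaster reasoned that the energy cost of the reaction would push it toward the products, while the helping groups were expected to pull it back. From that balance it expected the new bond to H1 to be already close to made and the bond between C3 and C2 to be clearly stretched.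

Now to the calculation, geometry first. At the saddle point it gives C2-H1 at 1.23 Å and C1-H1 at 1.60 Å and C3-C2 at 1.73 Å at the transition state. How far has each bond changed? You need a convention for that: charges are IAO charges and bond orders are Wiberg bond orders in the IAO basis, at B3LYP-D3(BJ)/def2-SVP on the data set's geometries. On the hydrogen's two bonds, C2-H1 has made 66% of its change in bond order at the transition state, and C1-H1 has made 73% of its change in bond order. For the carbon-carbon bond, C3-C2 has made 32% of its change in bond order. Over the ring, the three forming and breaking bonds have made 57% of their change in bond order on average.

Next you want energies, and here is the convention: what follows is electronic energy at B3LYP-D3/TZVP in the gas phase wherever nothing else is named, with each barrier counted from the reactant as the data set optimised it on its own. The energies are the RGD1 data set's own, at B3LYP-D3/TZVP; the set assigned the saddle point to this reaction with a trained classifier and reports no path followed from it at a DFT level; bond orders and charges are ours, at B3LYP-D3(BJ)/def2-SVP on the data set's geometries. For the climb the calculation gives a barrier of 71.8 kcal/mol in electronic energy at B3LYP-D3/TZVP in the gas phase (above the reactant as the data set optimised it on its own). Between the two sides it gives a reaction energy of 25.5 kcal/mol in electronic energy at B3LYP-D3/TZVP in the gas phase (between the molecules of the two sides, each as the data set optimised it on its own). For the way back it gives a 46.2 kcal/mol reverse barrier in electronic energy at B3LYP-D3/TZVP in the gas phase (above the separate products, each as the data set optimised it on its own).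

Now go through the guesses one at a time. On the height: the blind forecast of 60.0 kcal/mol for the barrier in electronic energy at B3LYP-D3/TZVP in the gas phase (above the reactant as the data set optimised it on its own) came out 11.8 kcal/mol too low. On the character of the saddle point: the blind forecast that the transition state would be central holds: the saddle point is central. On the new bond to hydrogen: the blind forecast of 1.35 Å for C2-H1 at the transition state came out 0.12 Å too long, which counts as a hit. On the breaking carbon-carbon bond: the forecast of 2.05 Å for C3-C2 came out 0.32 Å too long.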